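`C1CC1[N+:5](=[CH2:8])[O-:7].COC(=O)C[C:9]#[CH:2]>>COC(=O)C[C:9]1=[CH:2][O:7][N:5](C2CC2)[CH2:8]1`

`CC[N+:5](=[CH2:8])[O-:7].COC(=O)C[C:9]#[CH:2]>>CC[N:5]1[CH2:8][C:9](CC(=O)OC)=[CH:2][O:7]1`

The two reactions drawn here belong to one class: read from left to right, each is a 1,3-dipolar cycloaddition of a nitrone to an alkyne.

The cyclopropyl member and the ethyl member share one alkyne, a terminal one: C2 carries hydrogen, and C9 carries a methylene group that leads on to a methyl ester. Each also has a nitrone with the same three-atom core, in which N5 bears the formal positive charge, O7 bears the formal negative charge, and C8 is a methylene end doubly bonded to N5. In both reactions two bonds form, C8-C9 and O7-C2, which joins the methylene end to the substituted alkyne carbon and the oxygen to the terminal one. C8-N5 drops to a single bond, and the triple bond C9-C2 becomes a double bond; no pair of bonded atoms comes apart. The one group that differs stands on N5: a cyclopropyl ring, attached through one of its carbons, in the cyclopropyl member, and an ethyl group in the ethyl member. N5 forms neither new bond, and it is directly bonded to C8 and to O7, the two nitrone atoms that do. Each product is a neutral five-membered ring of N5, C8, C9, C2 and O7, with the ester side chain on C9 and the group of its member on N5.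

Each structure is the one optimised in the gas phase, and the solvent model is laid on it by a single point; a barrier means, for both members, the height above the separated molecules; the kind of energy and the level stay the same throughout: electronic energy, at B3LYP-D3(BJ)/def2-SVP; which barrier is the lower is said only for gaps over 1.0 kcal/mol.

The cyclopropyl member's barrier stands at 7.6 kcal/mol and the ethyl member's at 5.9 kcal/mol in the gas phase: the two lie 1.7 kcal/mol apart, and the ethyl member has the lower barrier.

In a conductor-like polarizable continuum model of toluene the barrier is 10.3 kcal/mol for the cyclopropyl member and 8.8 kcal/mol for the ethyl member, a gap of 1.5 kcal/mol with the ethyl member as the lower.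

Going from the gas phase to the conductor-like model of toluene, the barrier of the cyclopropyl member moves by +2.7 kcal/mol, that of the ethyl member by +2.9 kcal/mol; the ethyl member's barrier less the cyclopropyl member's makes a gap of -1.7 kcal/mol before the change and of -1.5 kcal/mol after, a move of 0.2 kcal/mol.

For the 266 pairs counted in this class, which 274 reactions make up, the median size of a barrier's move is 2.2 kcal/mol, that of a gap's move 0.2 kcal/mol; 0.4 kcal/mol or less holds for eight of ten gaps; counted over the 183 pairs whose gap is called in the gas phase: the same order in the conductor-like model of toluene in 173, the other order in none, too close to call in 10; the count holds this pair too.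

Where a further pair of the class comes in, the estimate of the gap in the conductor-like model of toluene is the gap in the gas phase, to within 0.4 kcal/mol in eight cases of ten; a single barrier is another matter: its median move, 2.2 kcal/mol, is at least twice the gap's, 0.2 kcal/mol; how true the continuum model is lies outside these numbers.

Worked on this pair: a move of 0.2 kcal/mol, within the 0.4 kcal/mol that eight of ten keep; the order of the two holds, with the ethyl member the lower in the gas phase as in the conductor-like model of toluene.

How often such an estimate holds was counted on some computed cases of the class; for further cases it may hold less often.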